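`CC(=O)[N-:1]/[N+:4](C)=[N:3]/C.N#CC[C:2]#[CH:8]>>CC(=O)[N:1]1[N:4](C)[N:3](C)[CH:8]=[C:2]1CC#N`

`CC(=O)[N-:1]/[N+:4](C)=[N:3]/C.C[C:2]#[CH:8]>>CC(=O)[N:1]1[N:4](C)[N:3](C)[CH:8]=[C:2]1C`

One class holds both reactions shown: taken from left to right as drawn, either one is a 1,3-dipolar cycloaddition of an azimine to an alkyne.

In both reactions the left-hand side holds the same azimine, a chain of three nitrogen atoms: N1 carries the acetyl group and a formal negative charge, the central N4 carries a methyl group and a formal positive charge, and N3 carries a methyl group and is double-bonded to N4. Its partner in the cyanomethyl member and in the methyl member is a terminal alkyne, in which C8 bears a hydrogen and is triple-bonded to C2. The right-hand side of each reaction is one neutral molecule with a five-membered ring of N1, N4, N3, C8 and C2. Two bonds are new there: N3-C8 forms and N1-C2 forms. No link between two atoms is lost: N3-N4 drops to a single bond, and C8-C2 drops to a double bond. The one group that is changed sits on C2, an atom whose bonds change, on both sides: a cyanomethyl group in the cyanomethyl member, a methyl group in the methyl member. In the cyanomethyl group a methylene carbon stands between C2 and the cyano group, which lies further off.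

Neither the kind of energy nor the medium changes: each number is an electronic reaction energy in the gas phase; one definition serves both members: right-hand side less left-hand side, taken between the separate, relaxed molecules of the two sides; lower means more negative or less positive, and a lower member is named only where the two differ by more than 1.0 kcal/mol; structures are not part of the comparison: reactants and products are those optimised at B3LYP-D3(BJ)/def2-SVP for both levels.

At B3LYP-D3(BJ)/def2-SVP, -71.0 kcal/mol is computed as the reaction energy of the cyanomethyl member, -66.0 kcal/mol as that of the methyl member; the two differ by 5.0 kcal/mol, with the cyanomethyl member the lower.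

At B3LYP-D3(BJ)/def2-TZVP the reaction energy of the cyanomethyl member is -60.8 kcal/mol and that of the methyl member -56.0 kcal/mol; the two differ by 4.8 kcal/mol, with the cyanomethyl member the lower.

Run the methyl member's reaction forwards and the cyanomethyl member's backwards, on paper: the energy of that exchange is the methyl member's reaction energy less the cyanomethyl member's.

On going from B3LYP-D3(BJ)/def2-SVP to B3LYP-D3(BJ)/def2-TZVP the reaction energy of the cyanomethyl member shifts by +10.2 kcal/mol, the one of the methyl member by +10.0 kcal/mol; with its sign, the difference is +5.0 kcal/mol before and +4.8 kcal/mol after the change, 0.2 kcal/mol apart.

From 390 reactions of this class 590 pairs were formed and counted: signs aside, the median is 9.5 kcal/mol for a reaction energy's shift and 1.1 kcal/mol for a difference's change, and 1.8 kcal/mol bounds the change in eight pairs out of ten; a lower member can be named at B3LYP-D3(BJ)/def2-SVP in 463 pairs: at B3LYP-D3(BJ)/def2-TZVP the same member is lower in 425, the other in none, and the call is too close in 38; this pair is one of the pairs counted for the class.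

If a pair is a new one of this class, estimate the difference at B3LYP-D3(BJ)/def2-TZVP by the one at B3LYP-D3(BJ)/def2-SVP; eight times out of ten the two lie within 1.8 kcal/mol; the ranking is kept in 425 of 463 ranked pairs; a difference changes by 1.1 kcal/mol in the median, a reaction energy on its own shifts by 9.5 kcal/mol: at least twice as much; agreement between the two settings is counted; the accuracy of either level is a separate matter.

This pair: a change of 0.2 kcal/mol in the difference, within the 1.8 kcal/mol that covers eight pairs in ten; the ranking is the same both times: the cyanomethyl member lies lower at B3LYP-D3(BJ)/def2-SVP and at B3LYP-D3(BJ)/def2-TZVP.

How often such an estimate holds was counted on some computed cases of the class; for further cases it may hold less often.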